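Student: How high is the barrier for this azide and this alkene, and how does the number depend on the level that is named with it?

Tutor: Start with the structures as drawn. The azide `COC[N:4]=[N+:2]=[N-:6]` carries a methoxymethyl group on N4; N2 is the central nitrogen with the formal positive charge, and N6 is the terminal nitrogen with the formal negative charge. The alkene `CC[C:5](C)=[CH2:8]` has a methyl and an ethyl group on C5, while C8 is a plain methylene end. In the product `CC[C@:5]1(C)[N:4](COC)[N:2]=[N:6][CH2:8]1` two new bonds appear: N4-C5 forms and N6-C8 forms. C5-C8 drops to a single bond, and N4-N2 drops to a single bond as well. The substituted nitrogen is thus joined to the substituted carbon, and C5 becomes a stereocentre with four different neighbours. At the saddle point the reacting atoms form a ring of five atoms.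

Now an energy is needed, and with it a convention: barriers are counted from the separated molecules; unless something else is named they are given in electronic energy, in the gas phase, at B3LYP-D3(BJ)/def2-SVP. That is also the level at which the saddle point and the minima on both sides were optimised; every other level is a single point on those geometries. How high is the barrier there? The calculation finds a barrier in electronic energy above the separated molecules at B3LYP-D3(BJ)/def2-SVP in the gas phase that comes to 13.7 kcal/mol. What does the ring closure give back? The answer is a reaction energy in electronic energy between the separate, relaxed molecules of the two sides at B3LYP-D3(BJ)/def2-SVP in the gas phase that comes to -30.4 kcal/mol.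

What remains once the dispersion term is left out? The result is a barrier in electronic energy above the separated molecules at B3LYP/def2-SVP//B3LYP-D3(BJ)/def2-SVP in the gas phase that comes to 21.9 kcal/mol. Said the other way round, at B3LYP-D3(BJ)/def2-SVP, in electronic energy, the D3(BJ) dispersion term lowers the barrier, counted from the separated molecules, by 8.3 kcal/mol.

Next, what do the other levels say, name by name? With the second hybrid one obtains a barrier in electronic energy above the separated molecules at PBE0-D3(BJ)/def2-SVP//B3LYP-D3(BJ)/def2-SVP in the gas phase that comes to 14.1 kcal/mol. Against the geometry's own level, going from B3LYP-D3(BJ)/def2-SVP to PBE0-D3(BJ)/def2-SVP//B3LYP-D3(BJ)/def2-SVP, in electronic energy in the gas phase, moves the barrier, counted from the separated molecules, by 0.4 kcal/mol, which counts as about the same.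

Then comes the range-separated level in the same basis set: going from B3LYP-D3(BJ)/def2-SVP to ωB97X-D/def2-SVP//B3LYP-D3(BJ)/def2-SVP, in electronic energy in the gas phase, raises the barrier, counted from the separated molecules, by 4.2 kcal/mol.

The remaining level changes basis set too, and it yields a barrier in electronic energy above the separated molecules at ωB97M-V/def2-TZVP//B3LYP-D3(BJ)/def2-SVP in the gas phase that comes to 20.8 kcal/mol. Here going from B3LYP-D3(BJ)/def2-SVP to ωB97M-V/def2-TZVP//B3LYP-D3(BJ)/def2-SVP, in electronic energy in the gas phase, raises the barrier, counted from the separated molecules, by 7.1 kcal/mol.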